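`c1c([C@@H](c2c[c:1]([C:6](=[O:2])[N:4]([CH3:8])[c:5]3[cH:3]cccc3F)[cH:7]cc2)N2C[C@H](N(CC=C)C[C@@H]2C)C)cc(O)cc1`

The part that moves is C6-N4, the bond joining the carbonyl carbon to the amide nitrogen in this molecule: `c1c([C@@H](c2c[c:1]([C:6](=[O:2])[N:4]([CH3:8])[c:5]3[cH:3]cccc3F)[cH:7]cc2)N2C[C@H](N(CC=C)C[C@@H]2C)C)cc(O)cc1`. No bond forms or breaks: this is a turn about the carbon-nitrogen bond of an N-aryl amide. C6 carries O2 and the aromatic ring at C1, with C7 as the ring carbon beside C1. N4 carries the methyl group C8 and the fluorophenyl ring at C5; the fluorine sits on the ring carbon next to C5, and C3 on the other side of C5 bears hydrogen. Out at the meta position of the first ring stands a carbon holding a hydroxyphenyl ring and a piperazine nitrogen, and that piperazine has methyl groups and an allyl group on its far nitrogen. Behind geometries and energies stands a neural network potential, OrbMol v2. The drawing leaves several things open. Which group sits beside O2 at each end of the turn? Where do the methyl group and the fluorophenyl ring go halfway round? Does the C6-N4 bond stretch on the way? Does N4 fold out of its plane? Do the aromatic rings stay put while the bond turns? What does the turn cost, and do the ends lie level?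

The side of O2 is held by C8 in the first minimum and by C5 in the second minimum. The torsion angle O2-C6-N4-C8 reads 99° in the transition structure, against about 0° in the first minimum and about 165° in the second minimum. In the first minimum the torsion angle O2-C6-N4-C5 is about -160°, at the saddle point -97°, in the second minimum about -10°. At the saddle point C8 and C5 straddle the carbonyl plane and lean away from O2. At the saddle point C6-N4 reads 1.45 Å; it is 1.38 Å in the first minimum and 1.38 Å in the second minimum. C6-C1 goes from 1.50 Å through 1.49 Å in the transition structure to 1.50 Å. At the transition state the sum of the three bond angles at N4 comes to about 360°; it is 357° in the first minimum and 360° in the second minimum. Only one of the two ways over the top was calculated. Now the rings. A turn about C1-C6 comes with the motion: the tilt about C1-C6, counted from flat, moves from about 35° through about 15° in the transition state to about 45°. A turn about N4-C5 comes with the motion: in the first minimum the tilt about N4-C5, counted from flat, is about 50°, at the saddle point about 0°, in the second minimum about 65°. Numbers mean gas-phase electronic energy, counted from the first minimum. The turn passes through a saddle point 13.0 kcal/mol above the start. A single starting conformer underlies the barrier. The end lies 4.9 kcal/mol above the start. That leaves 8.1 kcal/mol for the reverse step. OrbMol v2 stands in for ωB97M-V in def2-TZVPD.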